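The dipole `C=CC[N+:5](=[CH2:1])[O-:4]` carries an unsubstituted methylene group at C1, a formally negative oxygen O4 and, on the positive nitrogen N5 between them, an allyl group. In the alkyne `N#C[C:8]#[C:7]C#N` each of the two carbons C7 and C8 bears one cyano group, and the molecule is symmetrical, so either orientation gives the same product, `C=CC[N:5]1[CH2:1][C:8](C#N)=[C:7](C#N)[O:4]1`. C1-C8 forms and O4-C7 forms. C1-N5 drops to a single bond, and C7-C8 drops from a triple to a double bond. The reacting atoms make up a ring of five atoms at the transition state.

The forecaster reasoned that the two cyano groups pull electron density from the alkyne and lower its empty orbital. It reasoned that the dipole would donate well into that orbital, so that the barrier should be low for a cycloaddition. The forecaster thought that the bending of the linear alkyne at both ends would keep the barrier from vanishing. For the reaction energy, the forecaster argued that two pi bonds would be traded for two sigma bonds, and that the cyano groups should stabilise the new double bond as well.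

For the energies that come next, the level is ωB97M-V/def2-TZVP//B3LYP-D3(BJ)/def2-SVP in the gas phase and the energies are given in electronic energy, unless something else is named; a barrier is counted from the separated molecules. The saddle point stands at a barrier of 3.7 kcal/mol in electronic energy above the separated molecules at ωB97M-V/def2-TZVP//B3LYP-D3(BJ)/def2-SVP in the gas phase. As to this height, the blind forecast of 12.0 kcal/mol for the barrier in electronic energy above the separated molecules at ωB97M-V/def2-TZVP//B3LYP-D3(BJ)/def2-SVP in the gas phase came out 8.3 kcal/mol too high. The ring closure comes with a -55.2 kcal/mol reaction energy in electronic energy between the separate, relaxed molecules of the two sides at ωB97M-V/def2-TZVP//B3LYP-D3(BJ)/def2-SVP in the gas phase. The blind forecast of -42.0 kcal/mol for the reaction energy in electronic energy between the separate, relaxed molecules of the two sides at ωB97M-V/def2-TZVP//B3LYP-D3(BJ)/def2-SVP in the gas phase came out 13.2 kcal/mol too high.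

The same saddle point can also be counted from another zero. The two partners form a complex on their way to the ring, and from there the calculation finds a barrier of 9.9 kcal/mol in electronic energy above the complex of the two partners at ωB97M-V/def2-TZVP//B3LYP-D3(BJ)/def2-SVP in the gas phase. At the level of the geometry, counted from the complex of the two partners the barrier in electronic energy at B3LYP-D3(BJ)/def2-SVP in the gas phase is 8.2 kcal/mol higher than counted from the separated molecules. The depth of the complex is no sharp number here: in a double-zeta basis close partners borrow each other's basis functions, and that lowers both the complex and the transition state by a few kcal/mol against the separated molecules.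

Next the level is varied while the geometries stay fixed: the barrier in electronic energy above the separated molecules in the gas phase, always with the saddle point and the minima on both sides as optimised at B3LYP-D3(BJ)/def2-SVP, comes to 0.7 kcal/mol at B3LYP-D3(BJ)/def2-SVP, 7.8 kcal/mol at B3LYP/6-31G(d), 3.3 kcal/mol at M06-2X/6-311+G(d,p), 1.7 kcal/mol at PBE0-D3(BJ)/def2-TZVP and 3.7 kcal/mol at ωB97M-V/def2-TZVP. Against the geometry's own level, in electronic energy in the gas phase, the change from B3LYP-D3(BJ)/def2-SVP to B3LYP/6-31G(d)//B3LYP-D3(BJ)/def2-SVP raises the barrier, counted from the separated molecules, by 7.1 kcal/mol. Likewise, in electronic energy in the gas phase, the change from B3LYP-D3(BJ)/def2-SVP to M06-2X/6-311+G(d,p)//B3LYP-D3(BJ)/def2-SVP raises the barrier, counted from the separated molecules, by 2.6 kcal/mol. For the third functional, in electronic energy in the gas phase, the change from B3LYP-D3(BJ)/def2-SVP to PBE0-D3(BJ)/def2-TZVP//B3LYP-D3(BJ)/def2-SVP moves the barrier, counted from the separated molecules, by 1.0 kcal/mol, which counts as about the same.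

The medium comes at the end. For the polar solvent, going from the gas phase to a conductor-like polarizable continuum model of acetonitrile at B3LYP-D3(BJ)/def2-SVP, in electronic energy, lowers the barrier, counted from the separated molecules, by 1.2 kcal/mol, and going from the gas phase to the SMD (solvation model based on density) continuum model of acetonitrile at B3LYP-D3(BJ)/def2-SVP, in electronic energy, lowers the barrier, counted from the separated molecules, by 2.3 kcal/mol. For the other solvent, going from the gas phase to a conductor-like polarizable continuum model of toluene at B3LYP-D3(BJ)/def2-SVP, in electronic energy, moves the barrier, counted from the separated molecules, by 0.6 kcal/mol, which counts as about the same, and going from the gas phase to the SMD (solvation model based on density) continuum model of toluene at B3LYP-D3(BJ)/def2-SVP, in electronic energy, moves the barrier, counted from the separated molecules, by 0.5 kcal/mol, which counts as about the same.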